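`N#C[C@@H:6]1[C:3](=O)[CH:8]=[C:7]1c1ccc(C(F)(F)F)cc1`

Which bonds among C3, C6, C7 and C8 are made and broken in `N#C[C@@H:6]1[C:3](=O)[CH:8]=[C:7]1c1ccc(C(F)(F)F)cc1>>N#C/[CH:6]=[C:7](/c1ccc(C(F)(F)F)cc1)[CH:8]=[C:3]=O`, and what stands at those atoms on each side?

As drawn, from left to right, this step is an electrocyclic ring opening of a cyclobutenone to a vinylketene.

One bond breaks outright, C3-C6, and no bond forms between atoms that were unbonded in the reactant. Along the carbon chain that remains, C7-C6 rises to a double bond, C8-C7 drops to a single bond, and C3-C8 rises to a double bond. Reactant and product are isomers, with the same atoms in each.

The reactant is a four-membered carbocycle with a ketone in the ring. C3 is the carbonyl carbon of that ketone, and the breaking bond joins it to C6. C6 is the saturated ring atom: it bears the cyano group and one hydrogen, and it is a stereocentre as drawn. C7 bears the para-trifluoromethylphenyl group, and C8 bears one hydrogen.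

The product is an open chain running from C6 through C7 and C8 to C3. The cyano group stands at one end of the chain, and the ketene oxygen stands at the other, on C3. C6 keeps its hydrogen and is now an alkene carbon, with no stereocentre left in the molecule. The new alkene has a defined geometry in the drawing: on the C7-C6 double bond, the cyano group and C8 stand on the same side, and the aryl group stands opposite the cyano group.

A single level serves throughout, B3LYP-D3(BJ)/def2-SVP in the gas phase, for geometries and harmonic frequencies too; in this class one molecule becomes another; the two reaction energies told here are taken between the minima at the two ends of the path, as the product side's energy less the reactant side's. In electronic energy the reaction energy is -5.9 kcal/mol, with zero-point energy -6.8 kcal/mol: this step's correction comes to -0.9 kcal/mol. The correction is a change in zero-point energy, the energy that every vibration keeps even at absolute zero: as many molecules leave as entered, and what changes is how stiff the vibrations are. Across all classes, over 550 computed steps in which one molecule becomes another (none larger than 23 non-hydrogen atoms), +0.3 kcal/mol is the median correction, and from -1.0 kcal/mol to +2.1 kcal/mol lie four in five; so a step of no known class is estimated by its electronic reaction energy unchanged, with 1.8 kcal/mol as the margin. In this one class 127 steps are counted: median correction -0.9 kcal/mol, four fifths of them between -1.3 kcal/mol and -0.5 kcal/mol; this step's own correction lies inside that range. For a further step of the class: take 0.9 kcal/mol off its electronic reaction energy to obtain the one with zero-point energy; margin 0.4 kcal/mol, that range's farthest reach from its median; both margins are on the correction between the two kinds of energy, neither on the level's own error. Here the rule by the count of molecules leaves -5.9 kcal/mol as it stands, and the calculation gives -6.8 kcal/mol: a gap of 0.9 kcal/mol, inside that rule's margin of 1.8 kcal/mol. With the class's median, -5.9 kcal/mol less 0.9 kcal/mol, the estimate for this step, -6.8 kcal/mol, meets the computed value to the tenth; the nearer estimate is the class's.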